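The forecaster thought first of an allyl group passing from oxygen to carbon within one cyclic array. The reaction is `CN(C)[c:11]1[c:6]([O:2][CH2:1][CH:7]=[CH2:13])[cH:10][cH:8][cH:3][cH:9]1>>CN(C)[C@@:11]1([CH2:13][CH:7]=[CH2:1])[C:6](=[O:2])[CH:10]=[CH:8][CH:3]=[CH:9]1`. In the reactant `[CH2:13]=[CH:7][CH2:1][O:2][c:6]1[cH:10][cH:8][cH:3][cH:9][c:11]1N(C)C` the allyl chain hangs on O2 through C1, and the ring carbon next to the oxygen-bearing C6 is C11, which carries the dimethylamino group. In the product `[CH2:1]=[CH:7][CH2:13][C@@:11]1(N(C)C)[CH:9]=[CH:3][CH:8]=[CH:10][C:6]1=[O:2]` the chain is attached to C11 through its other end, C13. O2-C1 breaks and C11-C13 forms. The transition state asked about has the boat shape.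

How high should the barrier be? The forecaster reasoned that the dimethylamino group would push electron density into the ring and toward C11, and that this would help the carbon-oxygen bond to let go. It reasoned further that this push should bring the barrier down relative to an ether lacking the group. Against this the forecaster argued that the same group sits on the very carbon that must become tetrahedral, and that the incoming allyl end would find its approach costly there. The boat arrangement was expected to add eclipsing and to stack the allyl fragment over the ring. On balance the forecaster expected a barrier above that of an ordinary chair-like shift of this kind.

What should the two partial bonds look like? The forecaster pictured the breaking carbon-oxygen bond as stretched somewhat from its resting length. The forming carbon-carbon bond was expected to be still long. From these two extents the forecaster judged that the transition state would be central.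

The geometry comes before the energy. The bond that breaks starts with an O2-C1 distance of 1.44 Å at the reactant end of the path, and the optimised saddle point has an O2-C1 distance of 2.79 Å at the transition state. On this bond, the forecast of 1.95 Å for O2-C1 was 0.84 Å too short.

The next question is the new bond to the ring. At the saddle point the calculation finds a C11-C13 distance of 2.37 Å, on the way to a C11-C13 distance of 1.57 Å at the product end of the path. The blind forecast of 2.25 Å for C11-C13 at the transition state was 0.12 Å too short, which counts as a hit.

How far has each bond come in electronic terms? A convention is needed here: bond orders are Wiberg bond orders in the IAO basis and charges are IAO charges, at B3LYP-D3(BJ)/def2-SVP. The saddle point shows O2-C1 with a bond order of 0.08 at the transition state and C11-C13 with a bond order of 0.27. Counted as progress, O2-C1 has made 92% of its change in bond order, while C11-C13 has made 29% of its change in bond order. In sequence, at the transition state, O2-C1 is further along than C11-C13. The measure of how evenly the changes run is a synchronicity of 0.48 at the transition state.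

The rest of the frame can be asked the same question. The carbonyl in the making appears as C6-O2 with a bond order of 1.57 at the transition state, and the ring bond beside it as C11-C6 with a bond order of 1.05. Within the allyl chain the computed structure has C1-C7 with a bond order of 1.67 and C7-C13 with a bond order of 1.34.

Where, then, does the saddle point lie along the path? As an average, the two forming and breaking bonds have made 60% of their change in bond order on average. As to its position, the blind forecast that the transition state would be central does not hold: the saddle point is late.

What remains is the height of the climb. For all energies, energies are given in electronic energy with zero-point energy at ωB97M-V/def2-TZVP//B3LYP-D3(BJ)/def2-SVP in the gas phase, unless something else is named, and a barrier is counted from the reactant at its lowest located minimum. The product side lies at a reaction energy of 11.2 kcal/mol in electronic energy with zero-point energy between the separate, relaxed molecules of the two sides at ωB97M-V/def2-TZVP//B3LYP-D3(BJ)/def2-SVP in the gas phase. A continuum of toluene can be laid over the same structures: going from the gas phase to a conductor-like polarizable continuum model of toluene at B3LYP-D3(BJ)/def2-SVP, in electronic energy, lowers the barrier, counted from the reactant at its lowest located minimum, by 1.1 kcal/mol. For acetonitrile, going from the gas phase to a conductor-like polarizable continuum model of acetonitrile at B3LYP-D3(BJ)/def2-SVP, in electronic energy, lowers the barrier, counted from the reactant at its lowest located minimum, by 2.2 kcal/mol. Several functionals were applied to one geometry: with the saddle point and the minima on both sides kept as optimised at B3LYP-D3(BJ)/def2-SVP, the barrier in electronic energy with zero-point energy above the reactant at its lowest located minimum in the gas phase comes to 32.7 kcal/mol at B3LYP-D3(BJ)/def2-SVP, 32.5 kcal/mol at B3LYP-D3(BJ)/6-31G(d), 36.9 kcal/mol at PBE0-D3(BJ)/def2-SVP, 42.4 kcal/mol at ωB97X-D/def2-SVP and 41.6 kcal/mol at ωB97M-V/def2-TZVP. Regarding the height, the blind forecast of 37.0 kcal/mol for the barrier in electronic energy with zero-point energy above the reactant at its lowest located minimum at ωB97M-V/def2-TZVP//B3LYP-D3(BJ)/def2-SVP in the gas phase was 4.6 kcal/mol too low.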